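The bonds at stake can be read from the labelled reaction `COC(=O)[C:3]1=[C:1](c2ccc(Cl)cc2)[CH2:6][C:7](=O)[O:2][CH2:5]1>>COC(=O)[C:3]([C:1](c1ccc(Cl)cc1)=[CH2:6])=[CH2:5].O=[C:7]=[O:2]`. The reactant is a six-membered ring of C3, C1, C6, C7, O2 and C5, with the ester group on C3, the chlorophenyl group on C1 and a carbonyl oxygen on C7. Two ring bonds must break, C6-C7 and C5-O2, and no atoms that start apart become bonded. The remaining changes are changes of order. C6-C1 rises to a double bond, C3-C5 rises to a double bond and O2-C7 rises to a double bond, and C1-C3 drops to a single bond. What leaves the ring as one unit is C7 with O2 and its carbonyl oxygen, as carbon dioxide; what stays is a chain in which C5 and C6 are the methylene ends of the diene. The step drawn here, read from left to right, is a retro-hetero-Diels-Alder loss of carbon dioxide from a 3,6-dihydro-2-pyranone to a diene.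

The saddle point and the minima on both sides were optimised at B3LYP-D3(BJ)/def2-SVP in the gas phase, and every other level in this account is a single point on those geometries. Three questions stay open. How high does the saddle point stand above the ring at the geometry's own level? What does going to each of the other levels do to that barrier? And how large is the reaction energy at each level?

For all the energies that come, barriers are counted from the reactant at its lowest located minimum; unless something else is named they are given in electronic energy, in the gas phase, at B3LYP-D3(BJ)/def2-SVP. The shifts stand at the head, one functional after another and one basis set after another. The level that keeps the basis set of the geometry comes first: in electronic energy in the gas phase, the change from B3LYP-D3(BJ)/def2-SVP to PBE0-D3(BJ)/def2-SVP//B3LYP-D3(BJ)/def2-SVP raises the barrier, counted from the reactant at its lowest located minimum, by 5.4 kcal/mol. Two further levels share one functional and differ in basis set. For the first of this pair, in electronic energy in the gas phase, the change from B3LYP-D3(BJ)/def2-SVP to M06-2X/6-31G(d)//B3LYP-D3(BJ)/def2-SVP raises the barrier, counted from the reactant at its lowest located minimum, by 8.9 kcal/mol. For the second, in electronic energy in the gas phase, the change from B3LYP-D3(BJ)/def2-SVP to M06-2X/6-311+G(d,p)//B3LYP-D3(BJ)/def2-SVP raises the barrier, counted from the reactant at its lowest located minimum, by 6.2 kcal/mol. The remaining level ends the series: in electronic energy in the gas phase, the change from B3LYP-D3(BJ)/def2-SVP to ωB97X-D/def2-TZVP//B3LYP-D3(BJ)/def2-SVP raises the barrier, counted from the reactant at its lowest located minimum, by 5.0 kcal/mol.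

With the shifts in hand, the barriers themselves come in the same order of levels. The calculation starts from a barrier in electronic energy above the reactant at its lowest located minimum at B3LYP-D3(BJ)/def2-SVP in the gas phase that comes to 38.7 kcal/mol. The level that keeps the basis set gives a barrier in electronic energy above the reactant at its lowest located minimum at PBE0-D3(BJ)/def2-SVP//B3LYP-D3(BJ)/def2-SVP in the gas phase that comes to 44.1 kcal/mol. The pair that shares one functional gives, for its first member, a barrier in electronic energy above the reactant at its lowest located minimum at M06-2X/6-31G(d)//B3LYP-D3(BJ)/def2-SVP in the gas phase that comes to 47.6 kcal/mol. Its second member gives a barrier in electronic energy above the reactant at its lowest located minimum at M06-2X/6-311+G(d,p)//B3LYP-D3(BJ)/def2-SVP in the gas phase that comes to 44.9 kcal/mol. The remaining level gives a barrier in electronic energy above the reactant at its lowest located minimum at ωB97X-D/def2-TZVP//B3LYP-D3(BJ)/def2-SVP in the gas phase that comes to 43.7 kcal/mol.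

Now the reaction energies, again in the same order of levels. The geometry's own level assigns the step a 3.7 kcal/mol reaction energy in electronic energy between the separate, relaxed molecules of the two sides at B3LYP-D3(BJ)/def2-SVP in the gas phase. The level that keeps the basis set assigns it a 10.7 kcal/mol reaction energy in electronic energy between the separate, relaxed molecules of the two sides at PBE0-D3(BJ)/def2-SVP//B3LYP-D3(BJ)/def2-SVP in the gas phase. The first member of the pair brings a 7.8 kcal/mol reaction energy in electronic energy between the separate, relaxed molecules of the two sides at M06-2X/6-31G(d)//B3LYP-D3(BJ)/def2-SVP in the gas phase. Its second member brings a 2.0 kcal/mol reaction energy in electronic energy between the separate, relaxed molecules of the two sides at M06-2X/6-311+G(d,p)//B3LYP-D3(BJ)/def2-SVP in the gas phase. The remaining level ends the series with a 0.3 kcal/mol reaction energy in electronic energy between the separate, relaxed molecules of the two sides at ωB97X-D/def2-TZVP//B3LYP-D3(BJ)/def2-SVP in the gas phase.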